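`CC(=O)[C:4]#[N+:7][O-:1].CC(C)(C)[C:9]#[CH:6]`

An acetyl group sits on C4 of the nitrile oxide `CC(=O)[C:4]#[N+:7][O-:1]`, and a tert-butyl group sits on C9 of the terminal alkyne `CC(C)(C)[C:9]#[CH:6]`, whose other alkyne carbon, C6, carries one hydrogen. The product side is the single molecule `CC(=O)[c:4]1[n:7][o:1][cH:6][c:9]1C(C)(C)C`. The step drawn here, read from left to right, is a 1,3-dipolar cycloaddition of a nitrile oxide to an alkyne. In the nitrile oxide, C4 is triple-bonded to N7, which carries a formal positive charge and is bonded to O1, which carries a formal negative charge. The triple bond of the alkyne joins C9 and C6. The product is an isoxazole, a five-membered ring of O1, N7, C4, C9 and C6. Two bonds are new on the product side: C4-C9 joins the nitrile carbon to the alkyne carbon bearing the tert-butyl group, and O1-C6 joins the oxygen to the alkyne carbon bearing hydrogen. No bond breaks as drawn. Neither triple bond stands on the product side: C4-N7 and C9-C6 are ring bonds there, and the formal charges on N7 and O1 are gone. The acetyl and tert-butyl groups stand on neighbouring ring carbons. The comparison is of electronic energies in the gas phase; the two levels differ in how the energy is computed, not in the structures: the geometries are those of B3LYP-D3(BJ)/def2-SVP; reaction energies are differences between the separate, relaxed molecules of the two sides. This step's reaction energy is -81.8 kcal/mol at M06-2X/def2-TZVP and -85.8 kcal/mol at ωB97M-V/def2-TZVP, a shift of -4.0 kcal/mol. Among the 231 steps counted for this class, the shift has its median at -4.8 kcal/mol; -5.4 kcal/mol to -3.9 kcal/mol holds eight of ten; among those counted, this step lies inside that span. For a further step of this class, the reaction energy at ωB97M-V/def2-TZVP is estimated as the one at M06-2X/def2-TZVP less 4.8 kcal/mol; 0.9 kcal/mol is the margin, as far as that span reaches from the median; the margin is on the shift between the two levels alone, not on how accurate either level is. This step by the rule: -81.8 kcal/mol less 4.8 kcal/mol comes to -86.6 kcal/mol; the calculation at ωB97M-V/def2-TZVP has -85.8 kcal/mol, 0.8 kcal/mol away, inside the margin.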